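`C[C@@:4]12CC[C@@H:5]([N:9]=[N:8]1)[N:7]=[N:1]2`

C4-N1 and N7-C5 are the two bonds that have to break in `C[C@@:4]12CC[C@@H:5]([N:9]=[N:8]1)[N:7]=[N:1]2>>C[C:4]1=[N:8][N:9]=[CH:5]CC1.[N:7]#[N:1]`, and no new pair of atoms is joined. The step drawn here, read from left to right, is a retro-Diels-Alder loss of dinitrogen from the bicyclic adduct of an azine and an alkene. The reactant `C[C@:4]12CC[C@H:5]([N:7]=[N:1]1)[N:9]=[N:8]2` has two bridgehead carbons, C4 and C5, linked by three bridges of two atoms each. In one bridge N1 and N7 share a double bond, in the second N8 and N9 share a double bond, and the third is a chain of two methylene groups. C4 bears a methyl group and C5 a hydrogen. N1-N7 rises to a triple bond and departs as dinitrogen, `N#N`. The six-membered ring of `C[C:4]1=[N:8][N:9]=[CH:5]CC1` is left behind: C4-N8 and C5-N9 each rise to a double bond, and N9-N8 drops to a single bond. C4 now bears its methyl group and C5 its hydrogen on these double bonds. Geometries from B3LYP-D3(BJ)/def2-SVP; on them electronic energies in the gas phase, barriers from the reactant at its lowest located minimum. From B3LYP/def2-SVP to B3LYP-D3(BJ)/def2-SVP this step's barrier goes from 9.6 kcal/mol to 9.8 kcal/mol: by +0.2 kcal/mol. That move has a median of +0.3 kcal/mol in its class (376 steps computed alike) and runs from +0.1 kcal/mol to +0.6 kcal/mol in eight of ten: this step lies inside that span. The class's median move is small, +0.3 kcal/mol, so it is the allowance that counts; for a next step computed alike expect the barrier at B3LYP-D3(BJ)/def2-SVP within 0.3 kcal/mol of its barrier at B3LYP/def2-SVP plus the class's median: it held in eight of ten or more of these steps. With nothing added this step's barriers at B3LYP/def2-SVP and at B3LYP-D3(BJ)/def2-SVP lie 0.2 kcal/mol apart; the class's median added gives a sum of 9.9 kcal/mol, 0.1 kcal/mol away: within the allowance. This step is one of the 376 steps counted.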